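Student: How high does the barrier come out when acetic acid and acetamidine swap their hydroxyl and amino groups in one four-membered ring, and how far off was a forecast made from the drawings alone?

Tutor: Take stock of what the forecaster had to work with. It saw the two reactants, `C[C:5](=O)[OH:2]` and `[H]/N=[C:4](\C)[NH2:8]`, and the two products, `C[C:5](=O)[NH2:8]` and `[H]/N=[C:4](\C)[OH:2]`. It was also told which bonds change. C5-N8 forms and O2-C4 forms, while C5-O2 breaks and C4-N8 breaks. The four reacting atoms make a ring of four at the transition state. It had no energy, no distance and no geometry of the saddle point.

Now to its reasoning. The forecaster reasoned that a four-centred exchange is poorly stabilised, and it reasoned that both carbons would be partly pyramidal at once with no tetrahedral intermediate to rest in. The forecaster argued that the amino group on the amidine carbon and the hydroxyl group on the acyl carbon are each held by conjugation, so that both bonds to be broken should cost extra. The barrier was therefore expected to exceed what an addition to the carbonyl group in separate steps would cost. The forecaster judged that the amide should be better stabilised than the acid and the imidic acid worse than the amidine, so that the two sides should be close in energy. The forecaster concluded that such a balanced exchange should have a central transition state. It expected the breaking bond from the amidine carbon to nitrogen to be stretched beyond a normal single bond, and it expected the forming bond from oxygen to that carbon to be somewhat shorter than that.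

Turn to the geometry of the saddle point. The calculation gives lengths of 1.55 Å for C5-N8 and 1.76 Å for O2-C4 and 2.10 Å for C5-O2 and 1.56 Å for C4-N8 at the transition state. To put a share on each bond we need one definition: the bond orders are of Wiberg's kind, in the IAO basis and the charges are IAO charges, at B3LYP-D3(BJ)/def2-SVP on the data set's geometries. On how far the two bonds at C5 have come: C5-N8 stands at 66% of its change in bond order at the transition state, and C5-O2 stands at 80% of its change in bond order. On the two bonds at C4: O2-C4 stands at 45% of its change in bond order, and C4-N8 stands at 34% of its change in bond order. For the ring as a whole, the four forming and breaking bonds have made 56% of their change in bond order on average.

Next the energies, and a word on convention: what follows is electronic energy at B3LYP-D3/TZVP in the gas phase wherever nothing else is named, with each barrier counted from the separate reactants, each as the data set optimised it on its own. The energies are the RGD1 data set's own, at B3LYP-D3/TZVP; the set assigned the saddle point to this reaction with a trained classifier and reports no path followed from it at a DFT level; bond orders and charges are ours, at B3LYP-D3(BJ)/def2-SVP on the data set's geometries. For the forward direction the calculation gives a 53.8 kcal/mol barrier in electronic energy at B3LYP-D3/TZVP in the gas phase (above the separate reactants, each as the data set optimised it on its own). Between the two sides it gives a reaction energy of -6.7 kcal/mol in electronic energy at B3LYP-D3/TZVP in the gas phase (between the molecules of the two sides, each as the data set optimised it on its own). For the way back it gives a reverse barrier of 60.5 kcal/mol in electronic energy at B3LYP-D3/TZVP in the gas phase (above the separate products, each as the data set optimised it on its own).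

That leaves the verdicts, item by item. On the barrier: the blind forecast of 47.0 kcal/mol for the barrier in electronic energy at B3LYP-D3/TZVP in the gas phase (above the separate reactants, each as the data set optimised it on its own) came out 6.8 kcal/mol too low. On the place of the saddle point: the blind forecast that the transition state would be central holds: the saddle point is central. On the forming bond at the amidine carbon: the blind forecast of 1.85 Å for O2-C4 at the transition state came out 0.09 Å too long, which counts as a hit. On the breaking bond at the same carbon: the forecast of 1.95 Å for C4-N8 came out 0.39 Å too long.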